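Two bonds are at stake in `CS[C:8](=[S:4])[O:9][c:2]1ccc(C2CCC2)cc1>>CS[C:8]([S:4][c:2]1ccc(C2CCC2)cc1)=[O:9]`: C2-S4 forms and C2-O9 breaks. The step drawn here, read from left to right, is a 1,3 shift of an aryl group from oxygen to sulfur in O-aryl thiono compounds. In the reactant C2, a carbon of the benzene ring, is bound to O9, and S4 is doubly bound to C8. In the product C2 is bound to S4, and O9 is doubly bound to C8. The drawing therefore also changes the other half of the chain: O9-C8 rises to a double bond and C8-S4 drops to a single bond. S4 and O9 both stand on C8, so the aryl group moves between two neighbours of one carbon. That carbon also carries the methylsulfanyl group, and the cyclobutyl group stands on the ring carbon para to C2.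

This drawing leaves several questions open. How far does C2 stand from O9 and from S4 at the transition state? How far has each bond changed by then? How does charge sit on the three atoms involved? How high is the barrier, and where does the step end?

The two minima supply the reference distances, with a C2-O9 distance of 1.40 Å at the reactant end of the path and a C2-S4 distance of 1.78 Å at the product end of the path. Between them, the saddle point shows C2-S4 at 2.32 Å and C2-O9 at 1.88 Å at the transition state. Bond orders are Wiberg bond orders in the IAO basis and charges are IAO charges, at B3LYP-D3(BJ)/def2-SVP. The same structure has a bond order of 0.51 for C2-S4 at the transition state and a bond order of 0.41 for C2-O9. In terms of progress, C2-S4 has made 50% of its change in bond order, and C2-O9 has made 56% of its change in bond order. On average the two forming and breaking bonds stand at 53% of their change in bond order. This is a central transition state. On the other half of the chain, the saddle point has a bond order of 1.43 for O9-C8 at the transition state and a bond order of 1.33 for C8-S4.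

What of the charges on the atoms that C2 leaves and meets? For the oxygen, the calculation pairs a charge of -0.29 e on O9 at the reactant end of the path with a charge of -0.38 e on O9 at the transition state. For the sulfur, the corresponding pair is a charge of -0.15 e on S4 at the reactant end of the path and a charge of -0.05 e on S4 at the transition state. The migrating carbon itself has a charge of 0.19 e on C2 at the reactant end of the path and a charge of 0.16 e on C2 at the transition state.

Does an intermediate stand between the two ends? The path runs in one stage.

That leaves the energy of the step. What follows is electronic energy at ωB97M-V/def2-TZVP on geometries from B3LYP-D3(BJ)/def2-SVP in the gas phase, with each barrier counted from the minimum at the reactant end of the path, wherever nothing else is named. The climb to the saddle point comes out as a barrier of 42.4 kcal/mol at ωB97M-V/def2-TZVP//B3LYP-D3(BJ)/def2-SVP in the gas phase, in electronic energy, above the minimum at the reactant end of the path. The step ends with a -14.9 kcal/mol reaction energy at ωB97M-V/def2-TZVP//B3LYP-D3(BJ)/def2-SVP in the gas phase, in electronic energy, between the minima at the two ends of the path.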